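What the forecaster could see were the two drawn molecules, the list of bonds that change, and the name of the method. It had no energy, no optimised geometry and no orbital to go by. In the drawings, partner A is `C=C[N:9]=[N+:7]=[N-:5]`, which bears N5, N7 and N9, and partner B is `C[C:8]1=[CH:2]C1`, which bears C2 and C8. The three nitrogen atoms of partner A stand in a row, with a vinyl group on N9 and with N5 at the open end. Partner B is a ring of three carbon atoms whose double bond joins C8, which bears a methyl group, to C2, which bears a hydrogen atom. In the product `C=C[N:9]1[N:7]=[N:5][C@H:2]2C[C@:8]21C` the bonds N9-C8 and N5-C2 are new bonds, so a ring of five atoms closes onto the ring of three.

The forecaster reasoned that both new bonds would form in one transition state. It thought that the small ring of partner B would gain a good deal as its alkene carbons rehybridize. The forecaster inferred that the addition would therefore release much free energy, and that this would pull the transition state toward the reactant side. Both new bonds should then still be long there. The forecaster pictured the vinyl group on N9 meeting the methyl group on C8, and it thought that N9-C8 would for that reason be the longer contact. The open end N5 was expected to come closer to the unsubstituted C2. For the barrier, the forecaster assumed that the enthalpic cost would be low with such an alkene. It reasoned that bringing two free molecules together would add an entropic penalty, and that the two contributions would make up the free energy of activation.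

The geometry comes first. In the calculation the path has a single stage, and the reacting atoms form a ring of five atoms at the saddle point. The optimised structure has N9-C8 at 2.29 Å at the transition state. On this contact, the forecast of 2.38 Å for N9-C8 came out 0.09 Å too long, which counts as a hit. The second contact appears as N5-C2 at 2.21 Å. The forecast of 2.20 Å for N5-C2 came out 0.01 Å too short, which counts as a hit. At the other end of the path the same two bonds stand as N9-C8 at 1.45 Å at the product end of the path and N5-C2 at 1.44 Å.

How far the bonding has come is a separate question from the lengths. A convention is needed: by bond order is meant the Wiberg bond order in the IAO basis, by charge the IAO charge, at B3LYP-D3(BJ)/def2-SVP. On that scale N9-C8 has made 22% of its change in bond order at the transition state, and N5-C2 has made 27% of its change in bond order. The average is also available: the two forming bonds have made 25% of their change in bond order on average. The calculation further assigns a synchronicity of 0.91 at the transition state. As to the place of the saddle point along the path, the blind forecast that the transition state would be early holds: the transition state is early.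

The energies remain. A further convention applies to them: what follows is free energy (low modes after Grimme, 1 atm) at ωB97M-V/def2-TZVP on geometries from B3LYP-D3(BJ)/def2-SVP in the gas phase wherever nothing else is named, with each barrier counted from the separated molecules. The electronic part of the climb can be taken apart into what each partner pays and what the pair gets back: the 15.8 kcal/mol of electronic energy to distort partner A, the 6.1 kcal/mol of electronic energy to distort partner B and the electronic interaction energy of -12.4 kcal/mol between them add up to the barrier of 9.5 kcal/mol in electronic energy above the separated molecules at B3LYP-D3(BJ)/def2-SVP in the gas phase. Between the partners, the electronic distortion energy of partner A at B3LYP-D3(BJ)/def2-SVP in the gas phase, 15.8 kcal/mol, is larger than that of partner B, 6.1 kcal/mol. For the whole step the computed balance is a reaction energy of -37.4 kcal/mol in free energy (low modes after Grimme, 1 atm) between the separate, relaxed molecules of the two sides at ωB97M-V/def2-TZVP//B3LYP-D3(BJ)/def2-SVP in the gas phase. The height of the saddle point itself is a barrier of 28.8 kcal/mol in free energy (low modes after Grimme, 1 atm) above the separated molecules at ωB97M-V/def2-TZVP//B3LYP-D3(BJ)/def2-SVP in the gas phase. Here the blind forecast of 22.0 kcal/mol for the barrier in free energy (low modes after Grimme, 1 atm) above the separated molecules at ωB97M-V/def2-TZVP//B3LYP-D3(BJ)/def2-SVP in the gas phase came out 6.8 kcal/mol too low.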